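`COC(OC)[S@@:5](=O)[O:6][C:8](C)(C)[C:7]#[CH:4]`

Five reacting atoms make up the ring in which the bonds change at the saddle point, S5, O6, C8, C7 and C4, and the step reads `COC(OC)[S@@:5](=O)[O:6][C:8](C)(C)[C:7]#[CH:4]>>COC(OC)[S:5](=O)([CH:4]=[C:7]=[C:8](C)C)=[O:6]`. The step drawn here, read from left to right, is a [2,3] rearrangement of a propargyl sulfinate to an allenyl sulfone. In the reactant, S5 carries the dimethoxymethyl group, a doubly bonded oxygen and O6. O6 links S5 to C8, a carbon with two methyl groups, and C7 joins C8 to the terminal carbon C4 through a triple bond. To reach the product, C8-O6 breaks and C4-S5 forms. In the same step, C4-C7 drops to a double bond, while C7-C8 and O6-S5 each rise to a double bond.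

The saddle point and the minima on both sides were optimised at B3LYP-D3(BJ)/def2-SVP in the gas phase, and every other level here is a single point on those geometries. How high is the saddle point, and how far does that number differ from level to level? The setting, unless another is named: electronic energy, B3LYP-D3(BJ)/def2-SVP, the gas phase, with a barrier measured from the reactant at its lowest located minimum. The level of the geometries supplies the starting number, a barrier of 28.1 kcal/mol above the reactant at its lowest located minimum, in electronic energy at B3LYP-D3(BJ)/def2-SVP in the gas phase. In the same basis set, the next entry is a barrier of 29.2 kcal/mol above the reactant at its lowest located minimum, in electronic energy at B3LYP/def2-SVP//B3LYP-D3(BJ)/def2-SVP in the gas phase. Keeping the functional of the geometries and changing the basis set brings a barrier of 21.6 kcal/mol above the reactant at its lowest located minimum, in electronic energy at B3LYP-D3(BJ)/def2-TZVP//B3LYP-D3(BJ)/def2-SVP in the gas phase. A different functional in that basis set brings a barrier of 31.9 kcal/mol above the reactant at its lowest located minimum, in electronic energy at M06-2X/def2-TZVP//B3LYP-D3(BJ)/def2-SVP in the gas phase. One further functional there brings a barrier of 29.1 kcal/mol above the reactant at its lowest located minimum, in electronic energy at ωB97X-D/def2-TZVP//B3LYP-D3(BJ)/def2-SVP in the gas phase.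

Now the two ends of the path. In the product `COC(OC)[S:5](=O)(=[O:6])[CH:4]=[C:7]=[C:8](C)C`, S5 bears two doubly bonded oxygens, and C4, C7 and C8 form a chain joined by two double bonds. The level of the geometries assigns this change a reaction energy that comes to -3.1 kcal/mol between the reactant and the product, each at its lowest located minimum, in electronic energy at B3LYP-D3(BJ)/def2-SVP in the gas phase. The next entry for the same change is a reaction energy that comes to -3.0 kcal/mol between the reactant and the product, each at its lowest located minimum, in electronic energy at B3LYP/def2-SVP//B3LYP-D3(BJ)/def2-SVP in the gas phase. The changed basis set brings a reaction energy that comes to -18.2 kcal/mol between the reactant and the product, each at its lowest located minimum, in electronic energy at B3LYP-D3(BJ)/def2-TZVP//B3LYP-D3(BJ)/def2-SVP in the gas phase. The two remaining levels bring, in turn, a reaction energy that comes to -11.8 kcal/mol between the reactant and the product, each at its lowest located minimum, in electronic energy at M06-2X/def2-TZVP//B3LYP-D3(BJ)/def2-SVP in the gas phase and a reaction energy that comes to -19.0 kcal/mol between the reactant and the product, each at its lowest located minimum, in electronic energy at ωB97X-D/def2-TZVP//B3LYP-D3(BJ)/def2-SVP in the gas phase.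

What separates each barrier from the starting number? Beginning in the basis set of the geometries, set against B3LYP-D3(BJ)/def2-SVP, B3LYP/def2-SVP//B3LYP-D3(BJ)/def2-SVP raises the barrier, counted from the reactant at its lowest located minimum, by 1.1 kcal/mol; both barriers are in electronic energy in the gas phase. With the basis set changed, set against B3LYP-D3(BJ)/def2-SVP, B3LYP-D3(BJ)/def2-TZVP//B3LYP-D3(BJ)/def2-SVP lowers the barrier, counted from the reactant at its lowest located minimum, by 6.5 kcal/mol; both barriers are in electronic energy in the gas phase. For the next functional, set against B3LYP-D3(BJ)/def2-SVP, M06-2X/def2-TZVP//B3LYP-D3(BJ)/def2-SVP raises the barrier, counted from the reactant at its lowest located minimum, by 3.8 kcal/mol; both barriers are in electronic energy in the gas phase. And for the last level in the series, set against B3LYP-D3(BJ)/def2-SVP, ωB97X-D/def2-TZVP//B3LYP-D3(BJ)/def2-SVP moves the barrier, counted from the reactant at its lowest located minimum, by 1.0 kcal/mol: the two values count as about the same; both barriers are in electronic energy in the gas phase.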